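`Cl[C:1]([CH:5]=[CH2:4])=[CH2:3].CN(C)C(=O)[CH:6]=[CH2:8]`

Let us start with the bonds. Two new bonds have to be made: C4-C8 forms and C3-C6 forms. Inside the diene `Cl[C:1]([CH:5]=[CH2:4])=[CH2:3]`, C4-C5 drops to a single bond and C1-C3 drops to a single bond, while C5-C1 rises to a double bond. In the other molecule, `CN(C)C(=O)[CH:6]=[CH2:8]`, C8-C6 drops to a single bond. C1 carries the chlorine and C6 carries the dimethylamide group, and we can follow both groups into the product `CN(C)C(=O)[C@@H:6]1[CH2:3][C:1](Cl)=[CH:5][CH2:4][CH2:8]1`, where C6 is bonded to C3 and C3 to C1. At the saddle point the reacting atoms form a ring of six atoms, the diene is s-cis, and the approach is endo.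

Now we want an energy for this step, and that means we have to say where we stand. For everything that comes next on this board, the level is B3LYP-D3(BJ)/def2-SVP in the gas phase and the energies are given in electronic energy, unless something else is named; a barrier is counted from the separated molecules. The saddle point and the minima on both sides are optimised there, and every other level we write down is a single point on those same structures.

What is open, then? How much does the barrier of this one step move when we keep the structures and change the level? Which way does it go each time? And does the change of basis set within one family of levels move the number as well?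

We take the levels one family at a time, and within a family one basis set and then the other. As the opening comparison, set against B3LYP-D3(BJ)/def2-SVP, M06-2X/def2-SVP//B3LYP-D3(BJ)/def2-SVP raises the barrier, counted from the separated molecules, by 3.4 kcal/mol, both in electronic energy in the gas phase. Staying in that family, set against B3LYP-D3(BJ)/def2-SVP, M06-2X/def2-TZVP//B3LYP-D3(BJ)/def2-SVP raises the barrier, counted from the separated molecules, by 6.4 kcal/mol, both in electronic energy in the gas phase. Moving on, set against B3LYP-D3(BJ)/def2-SVP, PBE0-D3(BJ)/def2-TZVP//B3LYP-D3(BJ)/def2-SVP raises the barrier, counted from the separated molecules, by 1.8 kcal/mol, both in electronic energy in the gas phase. Then comes the third family, where set against B3LYP-D3(BJ)/def2-SVP, ωB97M-V/def2-SVP//B3LYP-D3(BJ)/def2-SVP raises the barrier, counted from the separated molecules, by 3.5 kcal/mol, both in electronic energy in the gas phase. For its second member, set against B3LYP-D3(BJ)/def2-SVP, ωB97M-V/def2-TZVP//B3LYP-D3(BJ)/def2-SVP raises the barrier, counted from the separated molecules, by 7.1 kcal/mol, both in electronic energy in the gas phase.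

Those are the shifts; now we write the barriers themselves underneath, in the same order across the board. The calculation gives them side by side: the barrier in electronic energy above the separated molecules in the gas phase, always with the saddle point and the minima on both sides as optimised at B3LYP-D3(BJ)/def2-SVP, comes to 9.4 kcal/mol at B3LYP-D3(BJ)/def2-SVP, 12.8 kcal/mol at M06-2X/def2-SVP, 15.8 kcal/mol at M06-2X/def2-TZVP, 11.2 kcal/mol at PBE0-D3(BJ)/def2-TZVP, 12.8 kcal/mol at ωB97M-V/def2-SVP and 16.5 kcal/mol at ωB97M-V/def2-TZVP.

The reaction energies get a corner of their own. At the geometry's own level the calculation gives a -48.2 kcal/mol reaction energy in electronic energy between the separate, relaxed molecules of the two sides at B3LYP-D3(BJ)/def2-SVP in the gas phase. The two entries of the next family are a -52.5 kcal/mol reaction energy in electronic energy between the separate, relaxed molecules of the two sides at M06-2X/def2-SVP//B3LYP-D3(BJ)/def2-SVP in the gas phase and a -47.2 kcal/mol reaction energy in electronic energy between the separate, relaxed molecules of the two sides at M06-2X/def2-TZVP//B3LYP-D3(BJ)/def2-SVP in the gas phase. Next we write a -52.9 kcal/mol reaction energy in electronic energy between the separate, relaxed molecules of the two sides at PBE0-D3(BJ)/def2-TZVP//B3LYP-D3(BJ)/def2-SVP in the gas phase. The closing pair on the board is a -55.7 kcal/mol reaction energy in electronic energy between the separate, relaxed molecules of the two sides at ωB97M-V/def2-SVP//B3LYP-D3(BJ)/def2-SVP in the gas phase and a -49.0 kcal/mol reaction energy in electronic energy between the separate, relaxed molecules of the two sides at ωB97M-V/def2-TZVP//B3LYP-D3(BJ)/def2-SVP in the gas phase.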